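Student: How high is the barrier when these two molecules close a ring, and what does the transition state look like?

Tutor: Let us begin as a forecaster did who saw only the drawn structures. The forecaster thought at once of a cycloaddition in which both new bonds would form in a single event. It reasoned that no bond has to be broken, so the barrier should come from bending both molecules toward the ring and from the loss of their pi bonding. The forecaster expected some of that cost to be repaid by the bonding that begins between them.

Next came the lengths. The forecaster reasoned that the nitro group would make the methylene carbon the electrophilic end of the alkene, since negative charge arising on the neighbouring carbon could spread onto the nitro oxygens. It mistook the terminal nitrogen of the azide for the nucleophilic end, which in an azide is the substituted nitrogen. The bond between the terminal nitrogen and that methylene carbon was therefore expected to be the shorter one at the saddle point. The other new bond, to the carbon that carries the methyl and nitro groups, was expected to be clearly longer.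

For the barrier, the forecaster argued that the nitro group should make the alkene reactive and that the methoxymethyl group should matter little. It expected the two groups on the substituted carbon to add something to the climb. With one bond expected to be far along, the other still long, and energy expected to be released, the forecaster judged that the transition state would be central.

Now the structures with their labels. The reaction is `COC[N:8]=[N+:2]=[N-:6].C[C:1]([N+](=O)[O-])=[CH2:7]>>COC[N:8]1[N:2]=[N:6][CH2:7][C@:1]1(C)[N+](=O)[O-]`, and partner A is `COC[N:8]=[N+:2]=[N-:6]`, which bears N2, N6 and N8, and partner B is `[CH2:7]=[C:1](C)[N+](=O)[O-]`, which bears C1 and C7. As drawn, N8-C1 forms and N6-C7 forms, so a ring of five atoms closes in the product, with the methyl and nitro groups on C1.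

Take the geometry of the saddle point one bond at a time. The optimised structure has N8-C1 at 2.14 Å at the transition state. The forecast of 2.45 Å for N8-C1 is 0.31 Å longer than the calculated value. The other contact appears with N6-C7 at 2.03 Å. On this second distance, the forecast of 2.10 Å for N6-C7 is 0.07 Å longer than the calculated value and counts as a hit.

Before any energy, a convention: what follows is electronic energy at ωB97M-V/def2-TZVP on geometries from B3LYP-D3(BJ)/def2-SVP in the gas phase wherever nothing else is named, with each barrier counted from the complex of the two partners. The calculation gives a barrier of 24.2 kcal/mol in electronic energy above the complex of the two partners at ωB97M-V/def2-TZVP//B3LYP-D3(BJ)/def2-SVP in the gas phase. As for the height of the climb, the blind forecast of 16.0 kcal/mol for the barrier in electronic energy above the complex of the two partners at ωB97M-V/def2-TZVP//B3LYP-D3(BJ)/def2-SVP in the gas phase lies 8.2 kcal/mol under the calculated value. The change across the whole step is a -25.7 kcal/mol reaction energy in electronic energy between the minima at the two ends of the path at ωB97M-V/def2-TZVP//B3LYP-D3(BJ)/def2-SVP in the gas phase.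

What remains is how far the bonding has come, and for that one more definition is needed: by bond order is meant the Wiberg bond order in the IAO basis, by charge the IAO charge, at B3LYP-D3(BJ)/def2-SVP. In the calculation, N8-C1 has covered 30% of the way to its product bond order at the transition state, and N6-C7 has covered 43% of the way to its product bond order. On average the two forming bonds stand at 36% of their change in bond order. Where that places the saddle point along the path: the blind forecast that the transition state would be central does not hold: the transition state is early.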